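`C[N-:8][N+:1]#[C:4]C(F)(F)F.C[CH:5]=[CH2:7]`

Draw the ring in which the bonds change, and count its atoms with me. There are five: N8, N1, C4, C7 and C5. Three of them come from `C[N-:8][N+:1]#[C:4]C(F)(F)F`, the chain N8-N1-C4, with a methyl group on N8 and a trifluoromethyl group on C4. The other two are the alkene carbons, C7 and C5. Which bonds must form? You can read that off the product: C4-C7 and N8-C5 are the two new bonds of the ring. C7-C5 drops to a single bond, and C4-N1 goes from the triple bond as drawn to a double bond.

Now for the one change. In the methyl member the alkene is `[CH2:7]=[CH:5]C`, and C5 carries the methyl group. In the trifluoroacetyl member the alkene is `[CH2:7]=[CH:5]C(=O)C(F)(F)F`, and C5 carries the trifluoroacetyl group. Where does that put the group? Directly on a reacting atom: C5 is one end of the new bond N8-C5, and it is also joined to C7.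

Keep some questions open as we go. What does this swap do to the barrier? How far has N8-C5, the new bond at the changed atom, come at the transition state? And what about C4-C7, at the other end of the ring?

Take the barrier to begin with. For the energies in this case, the level is ωB97M-V/def2-TZVP//B3LYP-D3(BJ)/def2-SVP in the gas phase and the energies are given in electronic energy, unless something else is named; a barrier is counted from the separated molecules. In the calculation, from the methyl member to the trifluoroacetyl member the barrier in electronic energy above the separated molecules at ωB97M-V/def2-TZVP//B3LYP-D3(BJ)/def2-SVP in the gas phase goes down by 6.3 kcal/mol, from 6.5 kcal/mol to 0.2 kcal/mol.

Now you can turn to the transition states. For the next questions you need the yardstick: bond orders are Wiberg bond orders in the IAO basis, at B3LYP-D3(BJ)/def2-SVP. Where do the two transition states stand on the path? The transition state is early in both members. And the two new bonds, taken in turn, N8-C5 and then C4-C7? The two members are about the same in the mean share of their change in bond order that the two forming bonds have made, the share of its change in bond order that C4-C7 has made and the share of its change in bond order that N8-C5 has made, all at the transition state.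

How evenly do the two new bonds change in each member? The synchronicity at the transition state of the methyl member, 0.78, is larger than that at the transition state of the trifluoroacetyl member, 0.67.

Where does the step end, once the ring is closed? The reaction energy in electronic energy between the separate, relaxed molecules of the two sides at ωB97M-V/def2-TZVP//B3LYP-D3(BJ)/def2-SVP in the gas phase for the trifluoroacetyl member, -69.8 kcal/mol, is higher than that for the methyl member, -75.7 kcal/mol.

One more look at the barriers: how do they stand with the method that shaped the geometries? The barrier in electronic energy above the separated molecules at B3LYP-D3(BJ)/def2-SVP in the gas phase for the trifluoroacetyl member, -5.5 kcal/mol, is lower than that for the methyl member, 1.7 kcal/mol.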